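How high is the barrier for this step, and what does its transition state look like?

Start with what the forecaster could see. It had the two structures, the bonds that change, the level and the medium, and it was asked for a barrier, two lengths and the look of the transition state. It saw no number of the calculation. Here is the step in front of it: `O=CC[N:8]1CCCC1.C#C[CH2:9][Br:1]>>C#C[CH2:9][N+:8]1(CC=O)CCCC1.[Br-:1]`. The step drawn here, read from left to right, is a Menshutkin reaction (an amine with an alkyl halide). Partner A is `O=CC[N:8]1CCCC1`, which bears N8, and partner B is `C#C[CH2:9][Br:1]`, which bears Br1 and C9.

Read the structures before anything else. Partner A holds a saturated five-membered ring with one nitrogen in it, and a two-carbon chain on that nitrogen ends in an aldehyde group. Partner B is a three-carbon chain with a terminal triple bond at one end and bromine at the other. In the step, N8-C9 forms and C9-Br1 breaks. On the right of the arrow N8 has four bonds to carbon and a positive charge, and the bromine stands alone as an anion, so two neutral molecules give two ions.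

From there the forecaster reasoned that the surrounding medium would matter a great deal. It expected the medium to stabilise the charge-separated transition state and to keep the barrier down. The forecaster thought that the triple bond next to C9 could overlap with the changing bonds and lower the barrier relative to a plain alkyl bromide. It reasoned that the ring would leave N8 accessible, and it thought that the aldehyde group would slightly dull the nitrogen. The forecaster concluded that the barrier would lie somewhat below that of an unactivated amine with an alkyl halide, and it guessed a figure for it. The transition state was expected to be central, with neither bond dominant. The forecaster expected C9-Br1 to be stretched past its normal length and N8-C9 to be partly formed, and it guessed a value for each.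

Now to the calculation, taking the geometry to begin with. The path runs in one stage. Take the bond that breaks. Partner B starts out with a C9-Br1 distance of 2.01 Å at the reactant end of the path. At the saddle point the optimised structure shows a C9-Br1 distance of 2.45 Å at the transition state. The forecast of 2.45 Å for C9-Br1 was exactly right, which counts as a hit. On the nitrogen side, the computed geometry has an N8-C9 distance of 2.33 Å. The forecast of 2.15 Å for N8-C9 was 0.18 Å too short. The path ends with an N8-C9 distance of 1.52 Å at the product end of the path. The three reacting atoms span an angle N8-C9-Br1 of 165° at the transition state.

What about the look of the saddle point as a whole? For that we need one convention: by bond order is meant the Wiberg bond order in the IAO basis, by charge the IAO charge, at B3LYP-D3(BJ)/ma-def2-SVP (with p functions on hydrogen). The computed structure has an N8-C9 bond order of 0.26 at the transition state and a C9-Br1 bond order of 0.49. N8-C9 stands at 27% of its change in bond order, and C9-Br1 stands at 47% of its change in bond order. The two forming and breaking bonds have made 37% of their change in bond order on average. The blind forecast that the transition state would be central does not hold: this is an early transition state.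

Next, the charges, atom by atom. The leaving atom runs from -0.13 e on Br1 at the reactant end of the path to -0.55 e on Br1 at the transition state. The attacking atom runs from -0.26 e on N8 at the reactant end of the path to -0.16 e on N8 at the transition state. The carbon between them runs from -0.25 e on C9 at the reactant end of the path to -0.14 e on C9 at the transition state. Per partner, partner A has given up 0.27 e of charge at the transition state, and partner B has taken up 0.27 e of charge at the transition state.

That leaves the energies, and for them barriers are counted from the separated molecules; the geometries were optimised in that medium too; unless something else is named they are given in electronic energy with zero-point energy, in a conductor-like polarizable continuum model of acetonitrile, at ωB97M-V/def2-TZVP//B3LYP-D3(BJ)/ma-def2-SVP (with p functions on hydrogen). For the step from end to end, the calculation arrives at a reaction energy in electronic energy with zero-point energy between the separate, relaxed molecules of the two sides at ωB97M-V/def2-TZVP//B3LYP-D3(BJ)/ma-def2-SVP (with p functions on hydrogen) in a conductor-like polarizable continuum model of acetonitrile that comes to -16.0 kcal/mol. Which orbital pair faces the smaller distance between the partners? The gap from the HOMO of partner B to the LUMO of partner A at B3LYP-D3(BJ)/ma-def2-SVP (with p functions on hydrogen), 6.7 eV, is larger than the gap from the HOMO of partner A to the LUMO of partner B at B3LYP-D3(BJ)/ma-def2-SVP (with p functions on hydrogen), 4.1 eV.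

The energy of the saddle point can also be split up by partner. The 1.6 kcal/mol of electronic energy to distort partner A, the 14.8 kcal/mol of electronic energy to distort partner B and the electronic interaction energy of -13.3 kcal/mol between them add up to the barrier of 3.1 kcal/mol in electronic energy above the separated molecules at B3LYP-D3(BJ)/ma-def2-SVP (with p functions on hydrogen) in a conductor-like polarizable continuum model of acetonitrile.

Finally, the barrier you asked about. The computed answer is a barrier of 12.4 kcal/mol in electronic energy with zero-point energy above the separated molecules at ωB97M-V/def2-TZVP//B3LYP-D3(BJ)/ma-def2-SVP (with p functions on hydrogen) in a conductor-like polarizable continuum model of acetonitrile. The blind forecast of 18.0 kcal/mol for the barrier in electronic energy with zero-point energy above the separated molecules at ωB97M-V/def2-TZVP//B3LYP-D3(BJ)/ma-def2-SVP (with p functions on hydrogen) in a conductor-like polarizable continuum model of acetonitrile was 5.6 kcal/mol too high.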